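`c1cc([C@@H:7]2[CH:1]=[CH:8][CH2:5][N:4]=[N:9]2)co1`

How high is the barrier for losing nitrogen from this ring, and what changes when C7 carries a 3-furyl group in place of an acetoxymethyl group?

Begin with the drawings. The 3-furyl member is `[CH:8]1=[CH:1][C@@H:7](c2ccoc2)[N:9]=[N:4][CH2:5]1`, and the acetoxymethyl member is `CC(=O)OC[C@H:7]1[CH:1]=[CH:8][CH2:5][N:4]=[N:9]1`. Each is a six-membered ring that holds the azo unit N4 and N9, a double bond between C1 and C8, and a methylene at C5. The two differ in one group, and it sits on C7 itself, an atom that loses a bond to nitrogen. One member has the furan ring directly on C7; the other has a methylene there that carries the ester oxygen. In the step, C7-N9 breaks and C5-N4 breaks, and N4 and N9 leave as a nitrogen molecule. C7-C1 and C8-C5 each rise to a double bond, N4-N9 rises to a triple bond, and C1-C8 drops to a single bond.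

What would one expect from the structures alone? The forecaster pictured C7 turning planar on its way into the new double bond. It reasoned that the furan ring could then overlap with the growing pi system. The forecaster thought this overlap would help the transition state more than the reactant. The acetoxymethyl group should have no such overlap with the forming double bond. The forecaster expected its effect on the barrier to be small and perhaps unhelpful. The forecaster concluded that the 3-furyl member would have the lower barrier, and it guessed a size for the gap.

The level is ωB97M-V/def2-TZVP//B3LYP-D3(BJ)/def2-SVP in the gas phase and the energies are given in electronic energy, unless something else is named; a barrier is counted from the reactant at its lowest located minimum. The blind forecast that the 3-furyl member would have the lower barrier holds: the barrier in electronic energy above the reactant at its lowest located minimum at ωB97M-V/def2-TZVP//B3LYP-D3(BJ)/def2-SVP in the gas phase for the acetoxymethyl member, 16.6 kcal/mol, is higher than that for the 3-furyl member, 12.9 kcal/mol. Now the margin. The blind forecast of 2.5 kcal/mol for the gap by which the 3-furyl member would lie below the other, both barriers taken in electronic energy above the reactant at its lowest located minimum at ωB97M-V/def2-TZVP//B3LYP-D3(BJ)/def2-SVP in the gas phase, came out 1.2 kcal/mol too small, which counts as a hit. In the calculation, the barrier in electronic energy above the reactant at its lowest located minimum at ωB97M-V/def2-TZVP//B3LYP-D3(BJ)/def2-SVP in the gas phase of the acetoxymethyl member lies 3.7 kcal/mol above that of the 3-furyl member.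

Now go to each transition state and take the reacting atoms in turn. By bond order is meant the Wiberg bond order in the IAO basis, by charge the IAO charge, at B3LYP-D3(BJ)/def2-SVP. The group stands on C7, and the bond to ask about next is C7-N9, beside C5-N4 at the other end of the azo unit. At the transition state of the acetoxymethyl member, C7-N9 and C5-N4 are about equally far along. Setting the two saddle points side by side, the two members are about the same in the mean share of their change in bond order that the two breaking bonds have made, the charge on C7, the charge on C5, the charge on N4 and the charge on N9, all at the transition state.

How evenly do the two breaking bonds change? The synchronicity at the transition state of the acetoxymethyl member, 0.96, is larger than that at the transition state of the 3-furyl member, 0.82.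

Where does the step end? The reaction energy in electronic energy between the separate, relaxed molecules of the two sides at ωB97M-V/def2-TZVP//B3LYP-D3(BJ)/def2-SVP in the gas phase for the 3-furyl member, -39.5 kcal/mol, is lower than that for the acetoxymethyl member, -35.1 kcal/mol.

For the final comparison, return to the barriers: the barrier in electronic energy above the reactant at its lowest located minimum at B3LYP-D3(BJ)/def2-SVP in the gas phase for the acetoxymethyl member, 11.9 kcal/mol, is higher than that for the 3-furyl member, 8.5 kcal/mol.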